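`[CH3:1][OH:5].C[C@@H](c1cc(F)cc(F)c1)[CH:4]=[O:3]`

Look first at what sits on the reacting atoms. On one side you have methanol: C1 carries O5 and three hydrogens, one of them H1, and O5 carries H5. On the other side you have an aldehyde: C4 is double-bonded to O3 and carries one hydrogen. The carbon next to C4 bears a methyl group and a phenyl ring with two fluorines. The step as drawn is `[CH3:1][OH:5].C[C@@H](c1cc(F)cc(F)c1)[CH:4]=[O:3]>>[CH2:1]=[O:5].C[C@@H](c1cc(F)cc(F)c1)[CH2:4][OH:3]`.

Which bonds must change? H1-C1 and O5-H5 break, while H1-C4 and H5-O3 form. The step drawn here, read from left to right, is an uncatalysed transfer of two hydrogens from an alcohol to a carbonyl group.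

How high should the barrier be? The forecaster reasoned that a hydride must pass between two carbons and a proton between two oxygens at once, with no metal or acid to polarize the carbonyl. The forecaster thought the strong carbon-hydrogen bond of methanol would make the step very slow.

And the overall balance? The forecaster reasoned that forming formaldehyde would cost more than reducing the aldehyde gains. The forecaster expected the step to be uphill.

Now you need energies, and energies are given in electronic energy at ωB97M-V/def2-TZVP//B3LYP-D3(BJ)/def2-SVP in the gas phase and a barrier is counted from the separated molecules, unless something else is named. The calculation finds a barrier of 29.8 kcal/mol at ωB97M-V/def2-TZVP//B3LYP-D3(BJ)/def2-SVP in the gas phase, in electronic energy, above the separated molecules. The blind forecast of 42.0 kcal/mol for the barrier in electronic energy above the separated molecules at ωB97M-V/def2-TZVP//B3LYP-D3(BJ)/def2-SVP in the gas phase proved 12.2 kcal/mol too high.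

Is that the barrier? It is one of several, all for the same saddle point. Next comes a barrier of 27.7 kcal/mol at ωB97M-V/def2-TZVP//B3LYP-D3(BJ)/def2-SVP in the gas phase, in electronic energy with zero-point energy, above the separated molecules. Then you meet a barrier of 26.5 kcal/mol at ωB97M-V/def2-TZVP//B3LYP-D3(BJ)/def2-SVP in the gas phase, in enthalpy, above the separated molecules. What about free energy? Here the saddle point stands at a barrier of 40.2 kcal/mol at ωB97M-V/def2-TZVP//B3LYP-D3(BJ)/def2-SVP in the gas phase, in free energy (harmonic, 1 atm), above the separated molecules. Treating the low modes differently gives a barrier of 40.5 kcal/mol at ωB97M-V/def2-TZVP//B3LYP-D3(BJ)/def2-SVP in the gas phase, in free energy (low modes after Grimme, 1 atm), above the separated molecules.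

A standard state is the reference to which every species in a free energy is referred, and for dissolved molecules it is a fixed concentration. Change that reference and you have a barrier of 38.3 kcal/mol at ωB97M-V/def2-TZVP//B3LYP-D3(BJ)/def2-SVP in the gas phase, in free energy (harmonic, 1 M), above the separated molecules.

Now keep the geometries and change the level. With the saddle point and the minima on both sides kept as optimised at B3LYP-D3(BJ)/def2-SVP, the barrier in electronic energy above the separated molecules in the gas phase comes to 20.4 kcal/mol at B3LYP-D3(BJ)/def2-SVP, 29.8 kcal/mol at B3LYP/6-31G(d), 26.2 kcal/mol at B3LYP-D3(BJ)/def2-TZVP, 28.8 kcal/mol at ωB97X-D/def2-TZVP and 29.8 kcal/mol at ωB97M-V/def2-TZVP.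

What does a continuum medium do to the barrier? At B3LYP-D3(BJ)/def2-SVP, in electronic energy, the SMD (solvation model based on density) continuum model of acetonitrile in place of the gas phase raises the barrier, counted from the separated molecules, by 1.5 kcal/mol.

Where does the step lead? The path shows a reaction energy of 2.1 kcal/mol at ωB97M-V/def2-TZVP//B3LYP-D3(BJ)/def2-SVP in the gas phase, in electronic energy, between the minima at the two ends of the path. The blind forecast of 6.0 kcal/mol for the reaction energy in electronic energy between the separate, relaxed molecules of the two sides at ωB97M-V/def2-TZVP//B3LYP-D3(BJ)/def2-SVP in the gas phase proved 2.1 kcal/mol too high.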